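Before any energy, what sits on the reacting atoms? The drawn step answers that: `Clc1ccc([N:5]=[N+:6]=[N-:2])cc1.C[C:9](C)=[CH:7][N+](=O)[O-]>>C[C:9]1(C)[N:5](c2ccc(Cl)cc2)[N:6]=[N:2][C@H:7]1[N+](=O)[O-]`. On the azide, N5 carries a benzene ring with a chlorine at the para position, N6 is the central nitrogen, and N2 is the terminal nitrogen with no substituent. On the alkene, C9 carries two methyl groups, while C7 carries a nitro group and one hydrogen. The new bonds are N5-C9 and N2-C7, and C9-C7 and N5-N6 each drop to a single bond. The product as drawn holds a five-membered ring.

As drawn, from left to right, this step is a 1,3-dipolar cycloaddition of an azide to an alkene.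

What has to be known next is where these structures come from. The saddle point and the minima on both sides were optimised at B3LYP-D3(BJ)/def2-SVP, and every other level is a single point on those geometries. Three questions stay open. How high is the barrier? What does each other level give for it? How large is each difference from the geometry's own level?

Energies are given in electronic energy at B3LYP-D3(BJ)/def2-SVP in the gas phase and a barrier is counted from the separated molecules, unless something else is named. The step faces a barrier of 13.3 kcal/mol at B3LYP-D3(BJ)/def2-SVP in the gas phase, in electronic energy, above the separated molecules. Does that number belong to the structures or to the level? The first test leaves the basis set as it is, and on the same geometries the calculation comes to a barrier of 23.7 kcal/mol at B3LYP/def2-SVP//B3LYP-D3(BJ)/def2-SVP in the gas phase, in electronic energy, above the separated molecules. What if only the basis set is exchanged? Then the calculation has a barrier of 11.9 kcal/mol at B3LYP-D3(BJ)/6-31G(d)//B3LYP-D3(BJ)/def2-SVP in the gas phase, in electronic energy, above the separated molecules. A different functional on the original basis set gives a barrier of 16.9 kcal/mol at ωB97X-D/def2-SVP//B3LYP-D3(BJ)/def2-SVP in the gas phase, in electronic energy, above the separated molecules. Two further levels change both functional and basis set. One of them brings a barrier of 21.5 kcal/mol at M06-2X/def2-TZVP//B3LYP-D3(BJ)/def2-SVP in the gas phase, in electronic energy, above the separated molecules. The other brings a barrier of 16.9 kcal/mol at PBE0-D3(BJ)/def2-TZVP//B3LYP-D3(BJ)/def2-SVP in the gas phase, in electronic energy, above the separated molecules.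

What of the two ends of the step? The reference here is a -22.3 kcal/mol reaction energy at B3LYP-D3(BJ)/def2-SVP in the gas phase, in electronic energy, between the separate, relaxed molecules of the two sides. On the same geometries, the first of the other levels has a -12.4 kcal/mol reaction energy at B3LYP/def2-SVP//B3LYP-D3(BJ)/def2-SVP in the gas phase, in electronic energy, between the separate, relaxed molecules of the two sides. The exchanged basis set brings a -23.2 kcal/mol reaction energy at B3LYP-D3(BJ)/6-31G(d)//B3LYP-D3(BJ)/def2-SVP in the gas phase, in electronic energy, between the separate, relaxed molecules of the two sides. The other functional on the original basis set gives a -29.5 kcal/mol reaction energy at ωB97X-D/def2-SVP//B3LYP-D3(BJ)/def2-SVP in the gas phase, in electronic energy, between the separate, relaxed molecules of the two sides. The last two levels give a -22.1 kcal/mol reaction energy at M06-2X/def2-TZVP//B3LYP-D3(BJ)/def2-SVP in the gas phase, in electronic energy, between the separate, relaxed molecules of the two sides and a -24.3 kcal/mol reaction energy at PBE0-D3(BJ)/def2-TZVP//B3LYP-D3(BJ)/def2-SVP in the gas phase, in electronic energy, between the separate, relaxed molecules of the two sides.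

How large, then, is each difference in the barrier? Taken in the same order, from B3LYP-D3(BJ)/def2-SVP to B3LYP/def2-SVP//B3LYP-D3(BJ)/def2-SVP the barrier, counted from the separated molecules, rises by 10.4 kcal/mol; both barriers are in electronic energy in the gas phase. With the basis set exchanged, from B3LYP-D3(BJ)/def2-SVP to B3LYP-D3(BJ)/6-31G(d)//B3LYP-D3(BJ)/def2-SVP the barrier, counted from the separated molecules, falls by 1.4 kcal/mol; both barriers are in electronic energy in the gas phase. For the other functional on the original basis set, from B3LYP-D3(BJ)/def2-SVP to ωB97X-D/def2-SVP//B3LYP-D3(BJ)/def2-SVP the barrier, counted from the separated molecules, rises by 3.6 kcal/mol; both barriers are in electronic energy in the gas phase. Next, from B3LYP-D3(BJ)/def2-SVP to M06-2X/def2-TZVP//B3LYP-D3(BJ)/def2-SVP the barrier, counted from the separated molecules, rises by 8.2 kcal/mol; both barriers are in electronic energy in the gas phase. Lastly, from B3LYP-D3(BJ)/def2-SVP to PBE0-D3(BJ)/def2-TZVP//B3LYP-D3(BJ)/def2-SVP the barrier, counted from the separated molecules, rises by 3.6 kcal/mol; both barriers are in electronic energy in the gas phase.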